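As drawn in `C1CC1[N+:5](=[CH2:6])[O-:3].C[C:2]#[C:1]C=O>>C[C:2]1=[C:1](C=O)[O:3][N:5](C2CC2)[CH2:6]1`, a cyclopropyl group sits on N5 of the nitrone `[CH2:6]=[N+:5]([O-:3])C1CC1`, while C6, at the other end of the double bond from N5, is a methylene end that carries two hydrogens and no further group. N5 also bears O3, a terminal oxygen; the drawing gives N5 a formal positive charge and O3 a formal negative charge. The three-membered ring of the cyclopropyl group is joined to N5 through one of its carbons, and none of its bonds changes in the drawing. In the alkyne `C[C:2]#[C:1]C=O` both ends of the triple bond are substituted: a methyl group sits on C2 and a formyl group on C1. The carbonyl carbon of that formyl group is bonded directly to C1, and its oxygen takes no part in the bonds that are drawn as new. As drawn, from left to right, this step is a 1,3-dipolar cycloaddition of a nitrone to an alkyne. Two bonds form in the drawn reaction, C6-C2 and O3-C1. C6-C2 joins the methylene end of the nitrone to the carbon that bears the methyl group. O3-C1 joins the oxygen of the nitrone to the carbon that bears the formyl group. The two alkyne carbons carry different groups, so a second orientation of the reactants can also be drawn; the reaction here is the one that puts the oxygen on the formyl-bearing carbon. C6-N5 drops to a single bond. C2-C1, a triple bond in the alkyne, is a double bond in the product, where the methyl group is still on C2 and the formyl group on C1. N5-O3 is drawn as a single bond on both sides, and it stays in the product as a link of the new ring. The formal charges on N5 and O3 are gone in the product, and N5 is bonded there to O3, C6 and the cyclopropyl group. The product `C[C:2]1=[C:1](C=O)[O:3][N:5](C2CC2)[CH2:6]1` has a ring of five atoms, in the sequence C2, C1, O3, N5, C6, with C6 bonded back to C2. Every atom of both reactants stands in this product, so nothing is lost in the step. At the saddle point the reacting atoms C6, C2, C1, O3 and N5 form a ring of five atoms. How far a bond has come means the share that it has made of its change in Wiberg bond order between the path's two ends; energies are electronic, at B3LYP-D3(BJ)/def2-SVP, in the gas phase, counted from the complex of the two partners. The step has a barrier of 12.2 kcal/mol and a reaction energy of -37.6 kcal/mol. The saddle point in numbers: C6-C2 1.98 Å (bond order 0.45) and O3-C1 2.44 Å (bond order 0.18). 30%: so far, on the mean, the two forming bonds have come at the saddle point; over 258 steps of the class, computed alike, the median is 31%, and the middle eight tenths run from 28% to 33%: this step lies inside that span. Up to a reaction energy of -43.2 kcal/mol, their median, these steps make up the more downhill half, with saddle points at a median of 29%; the other half at 32%: in this class the bonds have come less far at the saddle points of the more downhill steps; this step is of the less downhill half. Over 167 classes computed alike the classes' saddle points lie at a median of 26% in the most downhill third of the classes, by their median reaction energies (-107.9 kcal/mol to -35.0 kcal/mol), of 39% in the middle third and of 51% in the third at the uphill end (-7.8 kcal/mol to +38.4 kcal/mol); this step's class, at -43.2 kcal/mol, stands in the first third; for related steps textbooks know this direction, the more downhill the earlier the saddle point, as the Hammond postulate. In this step's class the bonds have come within 3 points of the class's median in eight of ten or more of the steps: so much to allow for on a next step of the class; less far the more downhill that next step is.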